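On the left of `O=C1CC/[N+:8](=[CH:7]/C2CC2)[N-:3]1.C[N:5]=[CH2:9]>>C[N:5]1[C@@H:7](C2CC2)[N:8]2CCC(=O)[N:3]2[CH2:9]1`, C7 carries a cyclopropyl group and one hydrogen and is double-bonded to N8, which bears the positive charge. N3 bears the negative charge and stands next to a carbonyl carbon. The dipole is built on a five-membered ring. In the partner imine, N5 carries a methyl group and C9 is a methylene end.

Which bonds have to change? C7-N5 and N3-C9 form, while C7-N8 and N5-C9 each drop to a single bond. The product has two fused five-membered rings. As drawn, from left to right, this step is a 1,3-dipolar cycloaddition of an azomethine imine to an imine. The saddle point here is exo, with the methyl group on N5 pointing away from the dipole's middle atom, N8.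

How high is that saddle point, and does its height stay the same when the kind of energy or the zero of the count is changed? A definition has to come first. Unless something else is named, an energy here is an electronic energy at ωB97M-V/def2-TZVP on geometries from B3LYP-D3(BJ)/def2-SVP in the gas phase and a barrier is counted from the separated molecules. By this convention, the calculation places the saddle point at a barrier of 15.1 kcal/mol at ωB97M-V/def2-TZVP//B3LYP-D3(BJ)/def2-SVP in the gas phase, in electronic energy, above the separated molecules.

What do the further energy terms do to this figure? Zero-point energy is the vibrational energy that a molecule keeps even in its lowest vibrational state. With this term included, the step has a barrier of 17.0 kcal/mol at ωB97M-V/def2-TZVP//B3LYP-D3(BJ)/def2-SVP in the gas phase, in electronic energy with zero-point energy, above the separated molecules. Going from electronic energy to electronic energy with zero-point energy at B3LYP-D3(BJ)/def2-SVP in the gas phase raises the barrier, counted from the separated molecules, by 1.9 kcal/mol. Enthalpy comes next, with a barrier of 16.1 kcal/mol at ωB97M-V/def2-TZVP//B3LYP-D3(BJ)/def2-SVP in the gas phase, in enthalpy, above the separated molecules. The free energy then gives a barrier of 30.0 kcal/mol at ωB97M-V/def2-TZVP//B3LYP-D3(BJ)/def2-SVP in the gas phase, in free energy (harmonic, 1 atm), above the separated molecules. Going from electronic energy to free energy (harmonic, 1 atm) at B3LYP-D3(BJ)/def2-SVP in the gas phase raises the barrier, counted from the separated molecules, by 14.9 kcal/mol. The treatment of low modes gives a barrier of 30.2 kcal/mol at ωB97M-V/def2-TZVP//B3LYP-D3(BJ)/def2-SVP in the gas phase, in free energy (low modes after Grimme, 1 atm), above the separated molecules. A change of standard state gives a barrier of 28.1 kcal/mol at ωB97M-V/def2-TZVP//B3LYP-D3(BJ)/def2-SVP in the gas phase, in free energy (harmonic, 1 M), above the separated molecules. That same standard state, joined with the low-mode treatment, gives a barrier of 28.3 kcal/mol at ωB97M-V/def2-TZVP//B3LYP-D3(BJ)/def2-SVP in the gas phase, in free energy (low modes after Grimme, 1 M), above the separated molecules.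

From where is the count taken? The reactant end of the path is a minimum of its own, the complex of the two partners. Taken from it, the saddle point stands at a barrier of 22.0 kcal/mol at ωB97M-V/def2-TZVP//B3LYP-D3(BJ)/def2-SVP in the gas phase, in electronic energy, above the complex of the two partners. The free energy of the same saddle point appears as a barrier of 26.9 kcal/mol at ωB97M-V/def2-TZVP//B3LYP-D3(BJ)/def2-SVP in the gas phase, in free energy (harmonic, 1 atm), above the complex of the two partners. Counted from the complex of the two partners the barrier in electronic energy at B3LYP-D3(BJ)/def2-SVP in the gas phase is 8.5 kcal/mol higher than counted from the separated molecules. Keep basis-set superposition in mind: with a double-zeta basis, partners that sit close use each other's basis functions, so the complex and the saddle point both come out a few kcal/mol too low relative to the separated molecules.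

Where does the step lead?

The path shows a -20.4 kcal/mol reaction energy at B3LYP-D3(BJ)/def2-SVP in the gas phase, in electronic energy, between the minima at the two ends of the path.

The step has a -25.3 kcal/mol reaction energy at ωB97M-V/def2-TZVP//B3LYP-D3(BJ)/def2-SVP in the gas phase, in electronic energy, between the minima at the two ends of the path.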